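`CC[C@H:7]1[CH:4]=[N:9][CH2:2]1`

Student: If someone tells me the barrier of this step, which number is that?

Tutor: Begin with the bonds C7-C2, C7-C4, N9-C2 and C4-N9, the four that change in `CC[C@H:7]1[CH:4]=[N:9][CH2:2]1>>CC/[CH:7]=[CH:4]\[N:9]=[CH2:2]`. C7-C2 breaks, C7-C4 rises to a double bond, N9-C2 rises to a double bond, and C4-N9 drops to a single bond. The drawn reactant has a four-membered ring that carries an ethyl group, and the drawn product is an open chain. The step drawn here, read from left to right, is a four-electron ring opening of a 1-azetine.

One saddle point can carry several numbers, all correct, and each one has to name its kind of energy, its starting point, its level and its medium. How high does the saddle point stand? From which minimum do we count? What do other levels give for the same structures, and what does a solvent do? Barriers are counted from the reactant at its lowest located minimum; unless something else is named they are given in electronic energy, in the gas phase, at ωB97M-V/def2-TZVP//B3LYP-D3(BJ)/def2-SVP. For this step the calculation gives a 41.2 kcal/mol barrier in electronic energy above the reactant at its lowest located minimum at ωB97M-V/def2-TZVP//B3LYP-D3(BJ)/def2-SVP in the gas phase.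

The minimum at the reactant end of the path is a starting point of its own. Seen from that minimum, the step has a 41.1 kcal/mol barrier in electronic energy above the minimum at the reactant end of the path at ωB97M-V/def2-TZVP//B3LYP-D3(BJ)/def2-SVP in the gas phase.

Now the level of theory, with the structures left untouched. Side by side, keeping the structures of the saddle point and of the minima on both sides as B3LYP-D3(BJ)/def2-SVP gave them, the barrier in electronic energy above the reactant at its lowest located minimum in the gas phase is 37.9 kcal/mol at B3LYP-D3(BJ)/def2-SVP, 38.5 kcal/mol at B3LYP/6-31G(d), 40.9 kcal/mol at M06-2X/def2-TZVP, 41.5 kcal/mol at PBE0-D3(BJ)/def2-SVP and 41.2 kcal/mol at ωB97M-V/def2-TZVP. Take the levels one at a time against the one that supplied the geometries. Going from B3LYP-D3(BJ)/def2-SVP to B3LYP/6-31G(d)//B3LYP-D3(BJ)/def2-SVP, in electronic energy in the gas phase, moves the barrier, counted from the reactant at its lowest located minimum, by 0.6 kcal/mol, which counts as about the same. In the next comparison, going from B3LYP-D3(BJ)/def2-SVP to M06-2X/def2-TZVP//B3LYP-D3(BJ)/def2-SVP, in electronic energy in the gas phase, raises the barrier, counted from the reactant at its lowest located minimum, by 3.0 kcal/mol. The third comparison is this: going from B3LYP-D3(BJ)/def2-SVP to PBE0-D3(BJ)/def2-SVP//B3LYP-D3(BJ)/def2-SVP, in electronic energy in the gas phase, raises the barrier, counted from the reactant at its lowest located minimum, by 3.5 kcal/mol.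

Last comes the medium. Two solvents appear in the calculation, each under two continuum models. For the first solvent, going from the gas phase to a conductor-like polarizable continuum model of acetonitrile at B3LYP-D3(BJ)/def2-SVP, in electronic energy, moves the barrier, counted from the reactant at its lowest located minimum, by 0.6 kcal/mol, which counts as about the same, and going from the gas phase to the SMD (solvation model based on density) continuum model of acetonitrile at B3LYP-D3(BJ)/def2-SVP, in electronic energy, raises the barrier, counted from the reactant at its lowest located minimum, by 1.4 kcal/mol. For the second solvent, going from the gas phase to a conductor-like polarizable continuum model of toluene at B3LYP-D3(BJ)/def2-SVP, in electronic energy, moves the barrier, counted from the reactant at its lowest located minimum, by 0.3 kcal/mol, which counts as about the same, and going from the gas phase to the SMD (solvation model based on density) continuum model of toluene at B3LYP-D3(BJ)/def2-SVP, in electronic energy, moves the barrier, counted from the reactant at its lowest located minimum, by 0.9 kcal/mol, which counts as about the same.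

Where does the step lead? The open chain stands at the far end of the path, and the step closes with a reaction energy in electronic energy between the minima at the two ends of the path at B3LYP-D3(BJ)/def2-SVP in the gas phase that comes to -6.2 kcal/mol. The same two minima carry a reaction energy in electronic energy between the minima at the two ends of the path at ωB97M-V/def2-TZVP//B3LYP-D3(BJ)/def2-SVP in the gas phase that comes to -1.9 kcal/mol.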